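`CC(=O)[C:1]#[N+:5][O-:6].C[C:2]#[C:4]c1ccccn1`

C1-C4 and O6-C2 are the two bonds to be made in `CC(=O)[C:1]#[N+:5][O-:6].C[C:2]#[C:4]c1ccccn1>>CC(=O)[c:1]1[n:5][o:6][c:2](C)[c:4]1-c1ccccn1`, and no bond has to be broken outright. The step drawn here, read from left to right, is a 1,3-dipolar cycloaddition of a nitrile oxide to an alkyne.

What are the two molecules on the left? The nitrile oxide `CC(=O)[C:1]#[N+:5][O-:6]` has C1 joined to N5 by a triple bond and O6 joined to N5 by a single bond. N5 carries the positive formal charge and O6 the negative one. The alkyne `C[C:2]#[C:4]c1ccccn1` is a pyridine with a propynyl side chain, and the triple bond of that chain is C4-C2.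

What stands on the right? The one product, `CC(=O)[c:1]1[n:5][o:6][c:2](C)[c:4]1-c1ccccn1`, is an isoxazole: a five-membered ring of C1, N5, O6, C2 and C4, drawn with no formal charges.

Which bonds are new? C1-C4 is a new bond between a carbon of the nitrile oxide and a carbon of the alkyne. O6-C2 closes the ring, joining the oxygen of the nitrile oxide to the other alkyne carbon.

What becomes of the two triple bonds? Written with localised bonds, the ring has a double bond at C1-N5 and another at C4-C2.

What sits at the reacting atoms in the product? C1 carries the acetyl group and has N5 as its ring neighbour. C4 carries the pyridyl group, attached through the pyridine carbon next to the pyridine nitrogen. C2 carries the methyl group and has O6 as its ring neighbour.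

Both levels are run on one set of geometries, from B3LYP-D3(BJ)/def2-SVP; the comparison is of electronic energies in the gas phase; by reaction energy is meant the difference between the separate, relaxed molecules of the two sides. At B3LYP-D3(BJ)/def2-SVP this step's reaction energy is -85.5 kcal/mol; at ωB97M-V/def2-TZVP it is -88.1 kcal/mol; the shift is -2.6 kcal/mol. Among the 231 steps counted for this class, shifts run from -4.5 kcal/mol to -2.6 kcal/mol in eight cases of ten, with a median of -3.5 kcal/mol; this step is among those counted and lies at the upper end of that span. For a further step of this class, the estimate of the reaction energy at ωB97M-V/def2-TZVP is the value at B3LYP-D3(BJ)/def2-SVP less 3.5 kcal/mol, with a margin of 1.0 kcal/mol (how far the span above reaches from its median); such a margin covers the move from one level to the other and says nothing of the error left at the second. Worked on this step, -85.5 kcal/mol less 3.5 kcal/mol makes -89.0 kcal/mol; the value computed at ωB97M-V/def2-TZVP is -88.1 kcal/mol, a gap of 0.9 kcal/mol, inside the margin.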